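How high is the barrier in `C[C@H:2]1[CH:7]=[C:5](c2ccc(C#N)cc2)[CH2:1][S:6]1(=O)=O>>C/[CH:2]=[CH:7]/[C:5](c1ccc(C#N)cc1)=[CH2:1].O=[S:6]=O`, and what does its transition state look like?

Seeing only these structures, the forecaster thought that both carbon-sulfur bonds would break in the same step. The step drawn here, read from left to right, is a cheletropic loss of sulfur dioxide from a 3-sulfolene to a diene.

Let us read the drawing slowly. On the left stands a five-membered ring made of S6, C1, C5, C7 and C2, and S6 carries two oxygens. C2 bears a methyl group, C1 is a methylene carbon, and C5 bears an aryl ring with a cyano group on it. The one double bond of the ring joins C7 and C5. On the right stand a diene and sulfur dioxide. To get there, C2-S6 and C1-S6 break. C2-C7 rises to a double bond, C5-C1 rises to a double bond, and C7-C5 drops to a single bond.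

Now follow the forecaster a little further. The forecaster reasoned, mistakenly, that the electrons of the two breaking bonds would flow into the new pi bonds; only one pair does, and the other becomes the lone pair on sulfur. The forecaster concluded that the transition state would be central. For the barrier, the forecaster reasoned from unsubstituted cyclic sulfones of this kind. The aryl ring on C5 should conjugate with the emerging diene, and the forecaster expected that to lower the barrier somewhat. The methyl group on C2 should matter too, and the forecaster thought that partial radical or cationic character would be better tolerated at C2 than at C1. Both carbon-sulfur bonds should stretch past their normal length, and C2-S6 should be the longer of the two.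

Now we can open the calculation and go through it one item at a time, beginning with the height. One convention comes with it: barriers are counted from the minimum at the reactant end of the path; unless something else is named they are given in electronic energy, in the gas phase, at ωB97M-V/def2-TZVP//B3LYP-D3(BJ)/def2-SVP. For this step the calculation arrives at a barrier of 32.1 kcal/mol in electronic energy above the minimum at the reactant end of the path at ωB97M-V/def2-TZVP//B3LYP-D3(BJ)/def2-SVP in the gas phase. The blind forecast of 31.0 kcal/mol for the barrier in electronic energy above the minimum at the reactant end of the path at ωB97M-V/def2-TZVP//B3LYP-D3(BJ)/def2-SVP in the gas phase was 1.1 kcal/mol too low, which counts as a hit. The two ends of the path are joined by a reaction energy in electronic energy between the minima at the two ends of the path at ωB97M-V/def2-TZVP//B3LYP-D3(BJ)/def2-SVP in the gas phase that comes to 13.1 kcal/mol.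

Next we look at the two bonds that tie sulfur to the ring. The optimised reactant has C2-S6 measuring 1.85 Å at the reactant end of the path and C1-S6 measuring 1.84 Å. The saddle point then has C2-S6 measuring 2.48 Å at the transition state. The forecast of 2.45 Å for C2-S6 was 0.03 Å too short, which counts as a hit. Turning to the other bond, the same structure has C1-S6 measuring 2.10 Å. The forecast of 2.30 Å for C1-S6 was 0.20 Å too long.

Next come bond orders and charges, and by bond order is meant the Wiberg bond order in the IAO basis, by charge the IAO charge, at B3LYP-D3(BJ)/def2-SVP. The two breaking bonds stand at a C2-S6 bond order of 0.27 at the transition state and a C1-S6 bond order of 0.48. The three carbon-carbon bonds of the ring show a C2-C7 bond order of 1.41, a C5-C1 bond order of 1.25 and a C7-C5 bond order of 1.45. Sulfur has 1.91 e on S6 at the reactant end of the path, set against 1.52 e on S6 at the transition state. The methyl-bearing carbon has -0.28 e on C2 at the reactant end of the path, set against -0.12 e on C2 at the transition state. The methylene carbon has -0.45 e on C1 at the reactant end of the path, set against -0.37 e on C1 at the transition state.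

The motion across the saddle point is worth a look as well. The optimised transition state has a single imaginary frequency of 229i cm-1. Of the stretching of the two breaking bonds in the imaginary mode, C2-S6 makes up 44%.

With all that in hand, we can ask how far each bond has come. C2-S6 has covered 63% of the way to its product bond order at the transition state, and C1-S6 has covered 38% of the way to its product bond order. C2-S6 is further along than C1-S6 at the transition state. Along the path the bonds change in one stage. The two breaking bonds have made 51% of their change in bond order on average at the transition state. As to the look of the saddle point, the blind forecast that the transition state would be central holds: the transition state is central.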